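In the ylide `[CH2-:4]/[N+:5](C)=[CH:8]\C`, C4 is a bare methylene end with the formal negative charge. N5 holds the formal positive charge and a methyl group of its own, and C8 carries one methyl group. In the alkyne `C[C:3]#[C:9]C1OCCO1`, C3 carries a methyl group and C9 carries a cyclic acetal.

What do these two partners do? The reaction as drawn is `C/[N+:5]([CH2-:4])=[CH:8]/C.C[C:3]#[C:9]C1OCCO1>>C[N:5]1[CH2:4][C:9](C2OCCO2)=[C:3](C)[C@H:8]1C`.

The step drawn here, read from left to right, is a 1,3-dipolar cycloaddition of an azomethine ylide to an alkyne.

Which bonds change in the drawing? C8-C3 and C4-C9 form, and the new ring runs through N5, C4, C9, C3 and C8. C8-N5 drops to a single bond. The triple bond between C3 and C9 is drawn double in the product.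

How high should the climb be? The forecaster pictured the ylide as a high-energy dipole with a small frontier gap. The forecaster judged the alkyne unactivated, with only a methyl and an acetal on it. It reasoned that the pairing of the unsubstituted end C4 with C9 should ease the approach. It expected some cost at the C8-C3 end and in the bending of the alkyne.

And how much energy should the step release? The forecaster reasoned that new single bonds should replace pi bonds and that the charge separation of the ylide should be quenched. It expected the triple bond to become a comfortable ring olefin.

What does the calculation find for the climb? Energies are given in electronic energy at ωB97M-V/def2-TZVP//B3LYP-D3(BJ)/def2-SVP in the gas phase and a barrier is counted from the complex of the two partners, unless something else is named. The saddle point lies at a barrier that comes to 7.1 kcal/mol above the complex of the two partners, in electronic energy at ωB97M-V/def2-TZVP//B3LYP-D3(BJ)/def2-SVP in the gas phase. The blind forecast of 12.0 kcal/mol for the barrier in electronic energy above the complex of the two partners at ωB97M-V/def2-TZVP//B3LYP-D3(BJ)/def2-SVP in the gas phase came out 4.9 kcal/mol too high.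

How much does that number depend on the method? One set of structures, the saddle point and the minima on both sides as optimised at B3LYP-D3(BJ)/def2-SVP, gives a barrier in electronic energy above the complex of the two partners in the gas phase of 6.5 kcal/mol at B3LYP-D3(BJ)/def2-SVP, 7.9 kcal/mol at B3LYP/6-31G(d), 5.6 kcal/mol at M06-2X/6-31G(d), 9.0 kcal/mol at ωB97X-D/def2-TZVP and 7.1 kcal/mol at ωB97M-V/def2-TZVP. Each of three levels can be held beside the level of the geometries. Set against B3LYP-D3(BJ)/def2-SVP, B3LYP/6-31G(d)//B3LYP-D3(BJ)/def2-SVP raises the barrier, counted from the complex of the two partners, by 1.4 kcal/mol; both barriers are in electronic energy in the gas phase. The second comparison is of the same form. Set against B3LYP-D3(BJ)/def2-SVP, M06-2X/6-31G(d)//B3LYP-D3(BJ)/def2-SVP moves the barrier, counted from the complex of the two partners, by 0.9 kcal/mol: the two values count as about the same; both barriers are in electronic energy in the gas phase. The third completes the set. Set against B3LYP-D3(BJ)/def2-SVP, ωB97X-D/def2-TZVP//B3LYP-D3(BJ)/def2-SVP raises the barrier, counted from the complex of the two partners, by 2.5 kcal/mol; both barriers are in electronic energy in the gas phase.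

What does a surrounding medium do to the barrier? Four continuum models speak to this. Going from the gas phase to a conductor-like polarizable continuum model of acetonitrile at B3LYP-D3(BJ)/def2-SVP, in electronic energy, moves the barrier, counted from the complex of the two partners, by 0.3 kcal/mol: the two values count as about the same, and going from the gas phase to the SMD (solvation model based on density) continuum model of acetonitrile at B3LYP-D3(BJ)/def2-SVP, in electronic energy, raises the barrier, counted from the complex of the two partners, by 1.1 kcal/mol. Two further models remain. Going from the gas phase to a conductor-like polarizable continuum model of toluene at B3LYP-D3(BJ)/def2-SVP, in electronic energy, moves the barrier, counted from the complex of the two partners, by 0.1 kcal/mol: the two values count as about the same, and going from the gas phase to the SMD (solvation model based on density) continuum model of toluene at B3LYP-D3(BJ)/def2-SVP, in electronic energy, moves the barrier, counted from the complex of the two partners, by 0.7 kcal/mol: the two values count as about the same.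

Where does the step lead? The geometry's own method gives a -76.2 kcal/mol reaction energy between the minima at the two ends of the path, in electronic energy at B3LYP-D3(BJ)/def2-SVP in the gas phase. The path ends with a -80.1 kcal/mol reaction energy between the minima at the two ends of the path, in electronic energy at ωB97M-V/def2-TZVP//B3LYP-D3(BJ)/def2-SVP in the gas phase. The blind forecast of -60.0 kcal/mol for the reaction energy in electronic energy between the minima at the two ends of the path at ωB97M-V/def2-TZVP//B3LYP-D3(BJ)/def2-SVP in the gas phase came out 20.1 kcal/mol too high.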